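I make rings like this one for a living, so I begin at the reactant end, with every bond still as it is drawn on the left: `CC(=O)[C:3]#[N+:6][N-:9]C.Fc1cc(F)cc([C:2]#[N:8])c1>>CC(=O)[c:3]1[n:6][n:9](C)[c:2](-c2cc(F)cc(F)c2)[n:8]1`.

The first molecule is `C[N-:9][N+:6]#[C:3]C(C)=O`. Its three atoms C3, N6 and N9 form a chain. C3 carries an acetyl group and is triple-bonded to N6, which has the formal plus charge. N9 has the formal minus charge and carries a methyl group. The second molecule is `[N:8]#[C:2]c1cc(F)cc(F)c1`, a benzene ring with a cyano group and two fluorine atoms, each meta to that group. The cyano group brings the two atoms C2 and N8, joined by a triple bond.

The step drawn here, read from left to right, is a 1,3-dipolar cycloaddition of a nitrile imine to a nitrile.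

Two bonds form, C3-N8 and N9-C2. N6 forms no new bond and stays between C3 and N9. The product has a five-membered ring of two carbons and three nitrogens. In it the difluorophenyl ring hangs on C2, the methyl group stays on N9 and the acetyl group stays on C3. C3-N6 and N8-C2 are drawn as triple bonds on the left and as ring bonds on the right.

Now to the path itself, where the level is B3LYP-D3(BJ)/def2-SVP in the gas phase and the energies are given in electronic energy, unless something else is named; a barrier is counted from the complex of the two partners. The atoms to watch are C3 with N8 and N9 with C2, and by bond order is meant the Wiberg bond order in the IAO basis, by charge the IAO charge.

Look at the pairs C3, N8 and N9, C2: at 1% of the stretch of the path in which the bonds change the electronic energy at B3LYP-D3(BJ)/def2-SVP in the gas phase is 8.4 kcal/mol above the complex of the two partners, with C3-N8 at 2.44 Å (bond order 0.07), N9-C2 at 2.59 Å (0.06).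

How high is the top of the climb? The calculation finds a barrier of 11.5 kcal/mol in electronic energy above the complex of the two partners at B3LYP-D3(BJ)/def2-SVP in the gas phase. Beside it stands a barrier of 13.6 kcal/mol in electronic energy above the complex of the two partners at ωB97M-V/def2-TZVP//B3LYP-D3(BJ)/def2-SVP in the gas phase.

Where on the way does that top lie? The transition state lies at 27% of the stretch of the path in which the bonds change.

And how far have the bond changes come at that point? Judged by how far the bond changes have come at the transition state, 17% on average (under 40% early, over 60% late), the transition state is early; the per cent of the stretch says where it lies on the way, which is another measure.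

Do C3-N8 and N9-C2 change in the same moment, or one after the other? Along the path C3-N8 changes before N9-C2.

Where along the stretch does each of them reach its midpoint? C3-N8 is half changed at 48% of the stretch of the path in which the bonds change, and N9-C2 is half changed at 68% of that stretch.

The path runs in one stage.

Look again at C3-N8 and N9-C2, the two bonds that make the ring: at 99% of the stretch of the path in which the bonds change the electronic energy at B3LYP-D3(BJ)/def2-SVP in the gas phase is 52.7 kcal/mol below the complex of the two partners, with C3-N8 at 1.38 Å (bond order 1.26), N9-C2 at 1.49 Å (1.14).

At 99% of that stretch the path is not yet at its end: the energy there lies 20.5 kcal/mol above the minimum at the product end of the path.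

For the step as a whole, the calculation has a reaction energy of -73.2 kcal/mol in electronic energy between the minima at the two ends of the path at B3LYP-D3(BJ)/def2-SVP in the gas phase.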